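In the reaction `C#[C:1][C:7](=O)[N:6]=[C:5]=N>>[H]/N=[C:5](\[C:1]#C)[N:6]=[C:7]=O`, C7 of the reactant carries an ethynyl group through C1, a carbonyl oxygen and N6 as its three neighbours. Next to C7 stands N6, one nitrogen of a carbodiimide unit whose central carbon is C5; the other nitrogen on C5 is a terminal imino nitrogen bearing one hydrogen. A class means here the same pattern of bonds that form, break or change their order, between the same elements; its members are steps of two public data sets, computed anew.

The reactant is an acyl carbodiimide: an open chain, uncharged as drawn, with the alkyne at one end and the imino group at the other. C1 is the inner carbon of the alkyne, with a single bond to C7 and a triple bond to the terminal carbon, which bears a hydrogen. C5 carries no carbon substituent: its two neighbours are both nitrogens, and it has a double bond to each. C7 and C5 are both attached to N6, and the ethynyl group is the unit that changes its place between them. Four bonds change in this one step. C7-C1 breaks and C5-C1 forms, which moves the ethynyl group from C7 to C5. C7-N6 rises to a double bond, and N6-C5 drops to a single bond. At the saddle point the reacting atoms C1, C5, N6 and C7 form a ring of four atoms. The product is an open-chain isomer of the reactant, with an isocyanate group in which C7 now bears only N6 and the oxygen, while C5 has become an imine carbon bearing the ethynyl group, N6 and the imino nitrogen with its hydrogen.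

Counted from the minimum at the reactant end of the path: electronic energies, gas phase, geometries from B3LYP-D3(BJ)/def2-SVP throughout. This step's barrier is 49.8 kcal/mol at M06-2X/def2-TZVP and 48.5 kcal/mol at ωB97M-V/def2-TZVP: it moves by -1.3 kcal/mol. Over 135 steps of the class, computed alike, that change has a median of +0.7 kcal/mol; its middle eight tenths run from -1.7 kcal/mol to +2.5 kcal/mol: this step lies inside that span. In eight of ten or more of these steps the class's median, added to the barrier at M06-2X/def2-TZVP, gave the barrier at ωB97M-V/def2-TZVP to within 2.4 kcal/mol: on a next step of the class computed alike allow for that much. For this step too the sum came within the allowance: 50.5 kcal/mol, 2.0 kcal/mol from its barrier at ωB97M-V/def2-TZVP; without the median added the miss is 1.3 kcal/mol; this step is one of the 135 steps counted.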